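Groups first. Here is the drawing: `COC(=O)[C:2]#[N+:1][N-:7]C.CCOC(=O)[C:3]#[CH:4]>>CCOC(=O)[c:3]1[n:7](C)[n:1][c:2](C(=O)OC)[cH:4]1`. A methyl ester group sits on C2. A methyl group sits on N7. N1 links C2 to N7, with the formal plus charge on N1 and the formal minus charge on N7. On the other molecule an ethyl ester group sits on C3, and C4 carries a hydrogen. Partner A is `C[N-:7][N+:1]#[C:2]C(=O)OC`, which bears N1, C2 and N7, and partner B is `[CH:4]#[C:3]C(=O)OCC`, which bears C3 and C4. As drawn, from left to right, this step is a 1,3-dipolar cycloaddition of a nitrile imine to an alkyne.

Now the bonds. C2-C4 forms. N7-C3 forms. The drawn product has a ring of five atoms. C2-N1 and C4-C3 are drawn triple in the partners. Neither is drawn triple in the product. N7 and C3 are neighbours in that ring, so the methyl group and the ethyl ester group end up on adjacent ring atoms.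

Next, the reasoning of a forecaster who saw the structures alone. The forecaster reasoned that the ester on C3 would make partner B the electron-poor side. It expected the main interaction to run from the filled orbital of partner A into the empty orbital of partner B. The forecaster argued that the filled orbital should be weighted on C2. It argued that the empty orbital should be weighted on C4 because the ester would pull density out of the remote carbon. The forecaster concluded that overlap should grow sooner between C2 and C4. So C2-C4 should be further along than N7-C3 at the transition state. N7 was thought to approach C3 from further away. The forecaster guessed a distance for each forming bond, with the carbon-carbon contact the tighter of the two. The forecaster thought the ester on C2 would make partner A less nucleophilic and raise the barrier somewhat.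

Now the saddle point. The optimised structure has lengths of 2.25 Å for C2-C4 and 2.61 Å for N7-C3 at the transition state. Taking the carbon-carbon contact, the forecast of 2.20 Å for C2-C4 came out 0.05 Å too short, which counts as a hit. The forecast of 2.55 Å for N7-C3 came out 0.06 Å too short, which counts as a hit. For scale, the path ends with C2-C4 measuring 1.41 Å at the product end of the path and N7-C3 measuring 1.38 Å.

How far has each bond come? Bond orders are Wiberg bond orders in the IAO basis, at B3LYP-D3(BJ)/def2-SVP. I read a C2-C4 bond order of 0.24 at the transition state and an N7-C3 bond order of 0.12. Next to these I set a C2-N1 bond order of 2.00 and a C4-C3 bond order of 2.61. C2-C4 has covered 17% of the way to its product bond order, and N7-C3 has covered 9% of the way to its product bond order. On average the two forming bonds stand at 13% of their change in bond order. I commit to the position: the saddle point is early. As for the shape of the path, the path runs in one stage. On the sequence, along the path C2-C4 changes before N7-C3. The blind forecast that C2-C4 would be further along than N7-C3 at the transition state has the numbers leaning in its favour: they put C2-C4 ahead, though not by enough on every measure for a firm call.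

Now the energy. Energies are given in free energy (harmonic, 1 M) at ωB97M-V/def2-TZVP//B3LYP-D3(BJ)/def2-SVP in the gas phase and a barrier is counted from the complex of the two partners, unless something else is named. The calculation gives a barrier of 11.9 kcal/mol at ωB97M-V/def2-TZVP//B3LYP-D3(BJ)/def2-SVP in the gas phase, in free energy (harmonic, 1 M), above the complex of the two partners. The blind forecast of 17.0 kcal/mol for the barrier in free energy (harmonic, 1 M) above the complex of the two partners at ωB97M-V/def2-TZVP//B3LYP-D3(BJ)/def2-SVP in the gas phase came out 5.1 kcal/mol too high.

What does it cost to bend each partner into shape? The electronic distortion energy of partner A at B3LYP-D3(BJ)/def2-SVP in the gas phase, 9.1 kcal/mol, is larger than that of partner B, 3.2 kcal/mol. Set against that, I have an electronic interaction energy of -14.5 kcal/mol between the two distorted partners at the transition state at B3LYP-D3(BJ)/def2-SVP in the gas phase.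

Where does the step end? The calculation closes it with a reaction energy of -107.2 kcal/mol at ωB97M-V/def2-TZVP//B3LYP-D3(BJ)/def2-SVP in the gas phase, in free energy (harmonic, 1 M), between the minima at the two ends of the path.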